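Which bonds have to change in `CC(C)/[C:5]([C:9](C)=[O:6])=[C:3](\C)[CH3:1]>>CC(C)/[C:5](=[C:9](\C)[OH:6])[C:3](C)=[CH2:1]`?

H1-O6 has to be made and H1-C1 has to be broken. The step drawn here, read from left to right, is a [1,5] sigmatropic shift of hydrogen from a methyl group, cis to the carbonyl group, to the oxygen of an enone or enal, giving a dienol. The reactant is an enone: O6 is double-bonded to C9, C9 is joined to C5, and C5 is double-bonded to C3. C9 also carries a methyl group, and C5 carries an isopropyl group. C3 carries two methyl groups; C1 is the carbon of one of them and bears H1. The atoms that take part, read along the chain, are H1, C1, C3, C5, C9 and O6. H1 passes from C1 to O6. The product is a dienol with its hydroxyl group on C9 and a methylene end at C1. C1-C3 rises to a double bond and C3-C5 drops to a single bond. C5-C9 rises to a double bond and C9-O6 drops to a single bond.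

The zero of every barrier is the reactant at its lowest located minimum; the geometries are those optimised in the gas phase, and a solvent model enters by single-point energies on them; every barrier here is an electronic energy at B3LYP-D3(BJ)/def2-SVP. In the gas phase this step's barrier is 28.2 kcal/mol; in a conductor-like polarizable continuum model of acetonitrile it is 29.4 kcal/mol: the change of medium shifts the barrier by +1.2 kcal/mol. Looking at all 169 counted steps of this class, the barrier shifts by a median of +1.1 kcal/mol, in eight of ten steps by +0.7 kcal/mol to +1.5 kcal/mol; this step is one of the counted; it lies within that span. Should a further step of the class come up, the barrier in the gas phase plus 1.1 kcal/mol serves as the estimate of the one in the conductor-like model of acetonitrile; the margin that goes with the estimate is 0.4 kcal/mol (so far does the span reach from its median); the margin takes up the spread of the shift: how near a continuum model comes to a real solvent is another matter. Worked through for this step, 28.2 kcal/mol plus 1.1 kcal/mol equals 29.3 kcal/mol; in the conductor-like model of acetonitrile the calculation finds 29.4 kcal/mol, a distance of 0.1 kcal/mol, inside the margin; had nothing been added, 1.2 kcal/mol would lie between the two.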